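Two bonds change in `C(C[N:8](Cc1cc2nc(c(-c3ccnc(n3)N)n2cc1)-c1ccc(F)cc1)C)#C.C[CH2:3][Br:9]>>C#CC[N@+:8](C)(Cc1ccn2c(-c3ccnc(N)n3)c(-c3ccc(F)cc3)nc2c1)[CH2:3]C.[Br-:9]`: N8-C3 forms and C3-Br9 breaks. The change drawn is an SN2 attack on an alkyl halide by a tertiary amine. In the substrate, N8 carries a methyl group, a propargyl group and a methylene group joined to a fused bicyclic ring system, which also bears an aminopyrimidine ring and a fluorophenyl ring. C3 is the methylene carbon of the bromoethane, bonded to Br9 and to a methyl group. In the product, N8 carries four carbon substituents and a formal positive charge, and Br9 is a bromide anion. One saddle point lies between these two sides. How high is its barrier? Which kind of energy is quoted, and from which zero is the count made?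

In what follows, counting starts at the separated molecules, in gas-phase electronic energy, where nothing else is named. A neural network potential named OrbMol v2 produced the geometries and energies. On that footing this step has a barrier that comes to 26.8 kcal/mol in electronic energy above the isolated molecules. A single starting conformer underlies the barrier.

The next kind of energy for this saddle point is free energy. In the treatment of low modes after Grimme, the entropy of each vibration lies between that of a harmonic oscillator and that of a free rotor, the softer vibrations standing closer to the rotor, while zero-point energy and enthalpy stay harmonic. Free energy (low modes after Grimme, 298 K, 1 atm) instead of electronic energy lifts the barrier from the isolated molecules by 14.6 kcal/mol. In this kind of energy the step has a barrier that comes to 41.4 kcal/mol in free energy above the separate molecules.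

Two reactants allow a second zero: the minimum in which the two partners are bound to each other. With this zero this step has a barrier that comes to 32.8 kcal/mol in electronic energy above the complex of the two partners. The electronic barrier is 6.0 kcal/mol higher from the partners' complex than from the isolated molecules. The free-energy counterpart is a barrier that comes to 34.6 kcal/mol in free energy above the partners' complex. The potential mimics ωB97M-V with def2-TZVPD.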